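`CC(=O)[N-:5][N+:4](C)=[CH2:7].COC(=O)[CH:8]=[CH2:3]`

Start with the bonds to be made and broken at C7, C8, N5 and C3, as the drawing has them: `CC(=O)[N-:5][N+:4](C)=[CH2:7].COC(=O)[CH:8]=[CH2:3]>>COC(=O)[C@@H:8]1[CH2:7][N:4](C)[N:5](C(C)=O)[CH2:3]1`. The step drawn here, read from left to right, is a 1,3-dipolar cycloaddition of an azomethine imine to an alkene.

The left side holds two molecules. One is `[CH2:7]=[N+:4](C)[N-:5]C(C)=O`, the azomethine imine: a chain of C7, N4 and N5, with a formal plus charge on N4 and a formal minus charge on N5. C7 is a methylene end, double-bonded to N4, and N4 also carries a methyl group. N5 carries an acetyl group. The other is `[CH2:3]=[CH:8]C(=O)OC`, methyl acrylate: C3 is a methylene end, double-bonded to C8, and C8 carries one hydrogen and the methoxycarbonyl group. On the right stands one molecule, `COC(=O)[C@@H:8]1[CH2:7][N:4](C)[N:5](C(C)=O)[CH2:3]1`, with no formal charges. Two new bonds join the two molecules. C7-C8 forms between the methylene end of the azomethine imine and the ester-bearing carbon, and N5-C3 forms between the acetyl-bearing nitrogen and the methylene end of the alkene. C7-N4 drops to a single bond, and C8-C3 drops to a single bond. The new ring has five atoms: C8, C7, N4, N5 and C3. C8 is now a stereocentre, drawn with one defined configuration.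

Reaction energies are differences between the separate, relaxed molecules of the two sides; the energies are electronic, in the gas phase; both levels are run on one set of geometries, from B3LYP-D3(BJ)/def2-SVP. For this step the calculation gives a reaction energy of -47.0 kcal/mol at B3LYP-D3(BJ)/def2-SVP and of -38.4 kcal/mol at B3LYP-D3(BJ)/def2-TZVP, a shift of +8.6 kcal/mol. In this class, with 238 steps counted, the median shift is +8.8 kcal/mol and eight of ten fall between +8.0 kcal/mol and +10.1 kcal/mol; this step is among those counted and lies inside that span. As to a further step of the class, add 8.8 kcal/mol to the value at B3LYP-D3(BJ)/def2-SVP, and the result estimates that step's reaction energy at B3LYP-D3(BJ)/def2-TZVP, give or take 1.3 kcal/mol, that span's farthest reach from its median; the margin is on the shift between the two levels alone, not on how accurate either level is. Applied to this step, the rule turns -47.0 kcal/mol into -38.2 kcal/mol (plus 8.8 kcal/mol), where B3LYP-D3(BJ)/def2-TZVP gives -38.4 kcal/mol, a gap of 0.2 kcal/mol, inside the margin.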